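`C1[O:8][C@H:2]1[C@H:1]1C[O:5]1`

The ring of atoms in which the bonds change runs through C1, O5, C2 and O8, four atoms at the saddle point of the reaction `C1[O:8][C@H:2]1[C@H:1]1C[O:5]1>>C1[O:8][C@H:1]2C[O:5][C@@H:2]12`. The class of this step gathers steps that start from one molecule, drawn from two public data sets and recomputed at one level, in each of which, as here, two carbon-oxygen bonds form and two carbon-oxygen bonds break. Membership goes by the changing bonds and by which of them share an atom, not by what else the molecule bears; the largest member has 9 non-hydrogen atoms. The reactant consists of two three-membered rings, each made of one oxygen, one methylene carbon and one ring carbon bearing a hydrogen, and those two ring carbons, C1 and C2, are bonded to each other. O5 belongs to the ring of C1, and O8 belongs to the ring of C2. As drawn, C1 bears a hydrogen, C2, O5 and its methylene carbon, while C2 bears a hydrogen, C1, O8 and its methylene carbon. The molecule has no other substituent and carries no formal charge. Both C1 and C2 are drawn with a defined configuration. In this step each oxygen trades one ring carbon for the other. C1-O5 breaks and C2-O5 forms, while O8-C2 breaks and O8-C1 forms. New in the product are two four-membered rings sharing C1 and C2, one holding O8 and the other O5, with C1 now bearing O8 and C2 now bearing O5. The two barriers told here count from the minimum at the reactant end of the path; in this class one molecule passes through the saddle point; all at B3LYP-D3(BJ)/def2-SVP in the gas phase, the geometries and harmonic frequencies too. Zero-point energy is what a molecule's vibrations keep at absolute zero; a barrier takes in its change from starting point to saddle point. The electronic barrier of this step, 73.7 kcal/mol, becomes 71.9 kcal/mol with zero-point energy: the correction amounts to -1.8 kcal/mol. In the 127 steps counted for this class the median correction is -3.4 kcal/mol, four in five from -4.2 kcal/mol to -2.8 kcal/mol; this step's correction lies over that range. Taking 3.4 kcal/mol off the electronic barrier of each of these steps gave the one with zero-point energy to within 0.8 kcal/mol in at least four cases in five: the margin to keep. The rule's answer for this step is 70.3 kcal/mol, the calculated barrier 71.9 kcal/mol; they part by 1.6 kcal/mol: outside the margin.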